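At the reactant end of the path, before any bond has started to change, there is one molecule, and it carries an open chain of three nitrogens. The whole change as drawn is `CCC(=O)c1cc[c:6]([N:3]=[N+:7]=[N-:9])[n:1]c1>>CCC(=O)c1cc[c:6]2[n:3][n:7][n:9][n:1]2c1`. As drawn, from left to right, this step is an azide-tetrazole ring closure.

What is the molecule at this end? It is `CCC(=O)c1cc[c:6]([N:3]=[N+:7]=[N-:9])[n:1]c1`, a pyridine ring of five carbons and one nitrogen, with N1 as that nitrogen. C6 is the ring carbon next to N1, and it carries the azide group. The chain runs from N3, bonded to C6, through N7 to N9. N7 stands in the middle with a formal positive charge, N9 stands at the free end with a formal negative charge, and the molecule as a whole is neutral.

What else does the ring carry? It has one further substituent, a propanoyl group: a ketone carbonyl joined to the ring and ending in an ethyl group. The ring carbon that bears this group lies opposite C6. One hydrogen-bearing ring carbon separates it from N1. The other neighbour of N1 is that same kind of carbon, and so is the other neighbour of C6. The two ring atoms N1 and C6 therefore have the azide group as their only substituent, and the propanoyl group sits further round the ring.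

Which atoms meet? N9, the free end of the chain, meets the ring nitrogen N1. The one new bond is N1-N9. No bond breaks as drawn, and no atom leaves the molecule, so reactant and product are isomers.

What does that closure make? The product is `CCC(=O)c1cc[c:6]2[n:3][n:7][n:9][n:1]2c1`. The path from N1 through C6, N3, N7 and N9 now returns to N1. Counted round, the new ring has five members, four of them nitrogen and one carbon. It shares two atoms with the six-membered ring, so the product is a fused bicycle. The formal charges of the azide group are gone from the drawing. C6-N3 and N7-N9 join the same atoms on both sides of the arrow, and both are now bonds of the new ring. The propanoyl group stands unchanged on its ring carbon.

How far a bond has come means the share that it has made of its change in Wiberg bond order between the path's two ends; energies are electronic, at B3LYP-D3(BJ)/def2-SVP, in the gas phase, counted from the minimum at the reactant end of the path. This step's barrier is 20.7 kcal/mol and its reaction energy +2.3 kcal/mol. The saddle point has N1-N9 at 1.98 Å (bond order 0.45). The forming bond has come 37% of its way at the saddle point; the 382 steps of its class computed alike show a median of 36%, eight of ten between 23% and 39%: this step lies inside that span. Halved at the median of their reaction energies, +0.9 kcal/mol, these steps show a median of 25% at the saddle points of the half with the lower reaction energies and of 38% in the other half: in this class the bonds have come less far at the saddle points of the steps with the lower reaction energies; this step is of the half with the higher reaction energies. Three classes computed alike, in the order of their median reaction energies, each with that median and with the median of how far the bonds have come at its saddle points: 166 steps of the kind an intramolecular Diels-Alder reaction: -36.3 kcal/mol, 35%; 251 steps of the kind a [2+2] cycloaddition of two ketenes to a 4-alkylidene beta-lactone (the diketene type): -30.8 kcal/mol, 33%; this step's own class, 382 steps: +0.9 kcal/mol, 36%. In this step's class the bonds have come within 13 points of the class's median in eight of ten or more of the steps: so much to allow for on a next step of the class; less far the lower that next step's reaction energy. On the same geometries the more reliable ωB97M-V/def2-TZVP gives this step a reaction energy of -3.5 kcal/mol. In electronic energy the step is therefore downhill, not uphill. At ωB97M-V/def2-TZVP the median reaction energy for this step's class would be about -5 kcal/mol in place of +0.9 kcal/mol, so over half of the steps counted for it are downhill, not uphill.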